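Take nothing on trust, and begin with the drawing: `CCC[C:4]#[C:5][CH2:7][O:9][C:6](C)=[CH2:1]>>CCC[C:4]([CH2:1][C:6](C)=[O:9])=[C:5]=[CH2:7]`. A propyl chain sits on C4, one end of the triple bond C4-C5. C5 carries the methylene carbon C7, and C7 is tied to the ether oxygen O9. On the far side of O9 stands C6, which bears a methyl group and a double bond to the methylene end C1. The drawing demands that C1-C4 forms and O9-C7 breaks. C6-O9 rises to a double bond, C7-C5 rises to a double bond, C4-C5 drops to a double bond, and C1-C6 drops to a single bond. The reacting atoms C1, C6, O9, C7, C5 and C4 form a ring of six atoms at the transition state.

The step drawn here, read from left to right, is a propargyl Claisen-type [3,3]-sigmatropic rearrangement to an allene.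

The forecaster reasoned that one cyclic transition state should carry both changes and that the path would run in one stage. The forecaster argued that the carbon-oxygen bond would have to be loosened at a real cost. It reasoned that bending the alkyne at C4 and C5 would add some cost, and that the methyl on C6 and the propyl on C4 would nearly cancel it. The barrier was thought to sit where neutral, unactivated steps of this sort should sit. The forecaster reasoned that O9-C7 would lengthen first as the weakest bond involved, with C1-C4 still long at the saddle. The forecaster concluded that the transition state would be central, with O9-C7 changing before C1-C4.

Now follow the atoms. Unless something else is named, barriers are counted from the minimum at the reactant end of the path and given in electronic energy, in the gas phase, at B3LYP-D3(BJ)/def2-SVP. The bond orders are of Wiberg's kind, in the IAO basis and the charges are IAO charges.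

How far apart are C1 and C4 at a point on the climb, and how long is O9-C7? Once 4% of the stretch of the path in which the bonds change lies behind, the electronic energy at B3LYP-D3(BJ)/def2-SVP in the gas phase has come to 13.7 kcal/mol above the minimum at the reactant end of the path; C1-C4 measures 2.59 Å (bond order 0.05), O9-C7 measures 1.47 Å (0.87).

Where does the saddle lie? The transition state is reached at 40% of the stretch of the path in which the bonds change. The blind forecast that the transition state would be central does not hold: judged by how far the bond changes have come, the transition state is early.

How high is that saddle? The calculation finds a barrier of 29.4 kcal/mol at ωB97M-V/def2-TZVP//B3LYP-D3(BJ)/def2-SVP in the gas phase, in electronic energy, above the minimum at the reactant end of the path. The path itself carries a barrier of 25.0 kcal/mol at B3LYP-D3(BJ)/def2-SVP in the gas phase, in electronic energy, above the minimum at the reactant end of the path. The blind forecast of 30.0 kcal/mol for the barrier in electronic energy above the minimum at the reactant end of the path at B3LYP-D3(BJ)/def2-SVP in the gas phase was 5.0 kcal/mol too high.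

Do C1-C4 and O9-C7 change in step, or one after the other? O9-C7 has made half of its change by 43% of the stretch of the path in which the bonds change, and C1-C4 has made half of its change by 51% of that stretch. The blind forecast that O9-C7 would change before C1-C4 along the path has the numbers leaning its way: they put O9-C7 ahead, though not by enough on every measure for a firm call.

How many stages does the path run in? The forecast that the path would run in one stage holds: along the path the bonds change in one stage.

And on the far side of the saddle, what is left of O9-C7, and how close are C1 and C4? Once 76% of the stretch of the path in which the bonds change lies behind, the electronic energy at B3LYP-D3(BJ)/def2-SVP in the gas phase has come to 6.9 kcal/mol above the minimum at the reactant end of the path; C1-C4 measures 1.78 Å (bond order 0.79), O9-C7 measures 2.15 Å (0.13).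

The point at 76% of that stretch is not the path's end: its energy stands 30.8 kcal/mol above the minimum at the product end of the path. Then comes a -23.9 kcal/mol reaction energy at B3LYP-D3(BJ)/def2-SVP in the gas phase, in electronic energy, between the minima at the two ends of the path.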